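Student: Where does the hydrogen go when `C[Si](C)(C)[C:4](/[CH:2]=[CH:10]\[CH:9]=[CH:8]/[CH3:5])=[CH:11]\Cl` rearranges?

Tutor: Does H5 leave C5 for C11 or for C2? Start with what the drawing gives you. C5 is the methyl carbon at one end of the chain, and it carries H5. Walk along from there: C5 is singly bonded to C8, C8 and C9 share a double bond, and C10 and C2 share another. C2 is joined to C4, which carries the trimethylsilyl group and a third double bond, to C11. C11 carries the chlorine. Three double bonds thus alternate with single bonds along the chain. Now count the carbons from C5: C2 is the fifth and C11 is the seventh, and those two positions give the paths their names.

Two paths start from this one molecule, and H5-C5 breaks on both. On the one-seven hydrogen shift to EZ-triene, H5-C11 forms and the product is `C[Si](C)(C)/[C:4](=[CH:2]/[CH:10]=[CH:9]\[CH:8]=[CH2:5])[CH2:11]Cl`. On the one-five hydrogen shift to ZZ-triene, H5-C2 forms and the product is `C[Si](C)(C)/C(=C\Cl)[CH2:2]/[CH:10]=[CH:9]\[CH:8]=[CH2:5]`. Nothing joins or leaves the molecule on either path, and the chlorine and the trimethylsilyl group stay on their carbons.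

Read the double bonds across those two products. In both, C5-C8 rises to a double bond and C9-C10 rises to a double bond, while C8-C9 and C10-C2 drop to single bonds. On the one-seven shift, C2-C4 also rises to a double bond and C4-C11 drops to a single bond, leaving C11 with the chlorine and two hydrogens. On the one-five shift, the double bond to the chlorine-bearing carbon stays as drawn, and C2 ends with two hydrogens.

Three things are open. Where does H5 stand at each transition state? How high is each barrier? And what sets the two transition states apart?

Follow H5 to each saddle point in turn. For the shift to C11, the optimised structure has lengths of 1.35 Å for H5-C11 and 1.36 Å for H5-C5 at the transition state of the one-seven hydrogen shift to EZ-triene path. For the shift to C2, the saddle point has lengths of 1.46 Å for H5-C2 and 1.44 Å for H5-C5 at the transition state of the one-five hydrogen shift to ZZ-triene path. In each pair, the two distances describe the same hydrogen, held between two carbons.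

To speak of how far a bond has come, and of charge, we need one convention: the charges are IAO charges and the bond orders are of Wiberg's kind, in the IAO basis, at B3LYP-D3(BJ)/def2-SVP. With that in place, at the transition state of the one-seven hydrogen shift to EZ-triene path, H5-C5 and H5-C11 are about equally far along, and at the transition state of the one-five hydrogen shift to ZZ-triene path, H5-C5 and H5-C2 are about equally far along. As for the place of the saddle point along each path, the transition state is central in both paths.

Energies come next, and a word on how they are counted: barriers are counted from the reactant at its lowest located minimum; unless something else is named they are given in electronic energy, in the gas phase, at ωB97M-V/def2-TZVP//B3LYP-D3(BJ)/def2-SVP. With both saddle points in hand, the calculation has this for the pair: going from the one-five hydrogen shift to ZZ-triene path to the one-seven hydrogen shift to EZ-triene path lowers the barrier in electronic energy above the reactant at its lowest located minimum at ωB97M-V/def2-TZVP//B3LYP-D3(BJ)/def2-SVP in the gas phase by 12.6 kcal/mol, from 41.0 kcal/mol to 28.4 kcal/mol. For this fork, the one-seven hydrogen shift to EZ-triene path is favoured over the one-five hydrogen shift to ZZ-triene path, of the paths computed.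

Now look at the two transition states side by side, one atom at a time. What charge does the migrating hydrogen carry? The charge on H5 at the transition state of the one-five hydrogen shift to ZZ-triene path, 0.13 e, is more negative than that at the transition state of the one-seven hydrogen shift to EZ-triene path, 0.16 e. And the carbon it leaves? The charge on C5 at the transition state of the one-five hydrogen shift to ZZ-triene path, -0.34 e, and that at the transition state of the one-seven hydrogen shift to EZ-triene path, -0.33 e, are about the same. Each path has its own receiving carbon, with a charge of -0.17 e on C11 at the transition state of the one-seven hydrogen shift to EZ-triene path and a charge of -0.19 e on C2 at the transition state of the one-five hydrogen shift to ZZ-triene path.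

A second pair of barriers stands beside the first: the barrier in electronic energy above the reactant at its lowest located minimum at B3LYP-D3(BJ)/def2-SVP in the gas phase on the one-five hydrogen shift to ZZ-triene path, 38.2 kcal/mol, is higher than that on the one-seven hydrogen shift to EZ-triene path, 21.1 kcal/mol.

One distance remains, that of the bond which breaks on both paths. H5-C5 at the transition state of the one-seven hydrogen shift to EZ-triene path, 1.36 Å, is shorter than that bond at the transition state of the one-five hydrogen shift to ZZ-triene path, 1.44 Å. Does the barrier go along with the H5-C5 distance at the transition state?

In this pair the lower barrier in electronic energy above the reactant at its lowest located minimum at ωB97M-V/def2-TZVP//B3LYP-D3(BJ)/def2-SVP in the gas phase goes with the shorter H5-C5 distance at the transition state.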